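On seeing the structures, the forecaster thought of a shift of the vinyl group from nitrogen to oxygen, with the migrating carbon held between the two heteroatoms in a four-membered ring. The drawn structures set the terms of the problem. The reactant is `C=[CH:2][N:3](C)[C:6](O)=[O:4]` and the product is `C=[CH:2][O:4]/[C:6](O)=[N:3]/C`. Between them C2-O4 forms and N3-C2 breaks. N3-C6 rises to a double bond, and C6-O4 drops to a single bond. The reacting atoms C2, N3, C6 and O4 make up a ring of four at the saddle point.

The forecaster reasoned that an orbital on the migrating carbon would have to bridge nitrogen and oxygen with poor overlap in so small a ring. It reasoned further that the reactant should be well stabilised, since the nitrogen lone pair was thought to be shared with both the carbonyl group and the vinyl group. The forecaster argued that this sharing would be given up at the saddle point. The vinyl group was expected to help only slightly by taking up electron density at the migrating carbon. The forecaster concluded that the barrier should be high.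

On the two sides, the forecaster judged that the product should lie above the reactant, since it would trade the carbonyl group next to nitrogen for a weaker carbon-nitrogen double bond and an enol ether linkage. The forecaster inferred that the transition state should be late. The forming bond was expected to be already fairly short, and the breaking bond was expected to be somewhat more stretched.

Geometry comes before energy. At the saddle point the calculation gives 1.77 Å for C2-O4 and 1.90 Å for N3-C2 at the transition state. For what follows, the bond orders are of Wiberg's kind, in the IAO basis and the charges are IAO charges, at B3LYP-D3(BJ)/def2-SVP on the data set's geometries. The calculation gives C2-O4 with a bond order of 0.52 at the transition state and N3-C2 with a bond order of 0.47. The two bonds of the ring that stay in place appear as N3-C6 with a bond order of 1.50 and C6-O4 with a bond order of 1.25. On how far each of the migrating bonds has come: C2-O4 stands at 52% of its change in bond order, and N3-C2 stands at 58% of its change in bond order. As an average, the two forming and breaking bonds have made 55% of their change in bond order on average, and the calculation adds a synchronicity of 0.95 at the transition state. The charges it assigns are 0.11 e on C2 at the transition state, -0.29 e on N3 and -0.45 e on O4.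

The question of height needs a convention: barriers are counted from the reactant as the data set optimised it on its own; unless something else is named they are given in electronic energy, in the gas phase, at B3LYP-D3/TZVP. The energies are the RGD1 data set's own, at B3LYP-D3/TZVP; the set assigned the saddle point to this reaction with a trained classifier and reports no path followed from it at a DFT level; bond orders and charges are ours, at B3LYP-D3(BJ)/def2-SVP on the data set's geometries. For the forward step the calculation gives a barrier of 73.1 kcal/mol in electronic energy at B3LYP-D3/TZVP in the gas phase (above the reactant as the data set optimised it on its own). Between the two sides it gives a reaction energy of 29.2 kcal/mol in electronic energy at B3LYP-D3/TZVP in the gas phase (between the molecules of the two sides, each as the data set optimised it on its own). For the way back it gives a 43.9 kcal/mol reverse barrier in electronic energy at B3LYP-D3/TZVP in the gas phase (above the product as the data set optimised it on its own).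

The verdicts can now be taken item by item. On the height: the blind forecast of 50.0 kcal/mol for the barrier in electronic energy at B3LYP-D3/TZVP in the gas phase (above the reactant as the data set optimised it on its own) came out 23.1 kcal/mol too low. On the position of the saddle point: the blind forecast that the transition state would be late does not hold: this is a central transition state. On the forming bond: the blind forecast of 1.90 Å for C2-O4 at the transition state came out 0.13 Å too long, which counts as a hit. On the breaking bond: the forecast of 1.98 Å for N3-C2 came out 0.08 Å too long, which counts as a hit.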